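`[CH:3]#[N+:4][NH-:1].CCC[C:6]1=[CH:9]CCCC1`

Five atoms make the ring to watch here: C3, N4 and N1 from the three-atom partner, C6 and C9 from the cyclic alkene. Here is the reaction as drawn: `[CH:3]#[N+:4][NH-:1].CCC[C:6]1=[CH:9]CCCC1>>CCC[C@:6]12CCCC[C@H:9]1[CH:3]=[N:4][NH:1]2`. As drawn, from left to right, this step is a 1,3-dipolar cycloaddition of a nitrile imine to an alkene.

Take the three-atom partner first, `[CH:3]#[N+:4][NH-:1]`. C3 carries one hydrogen and a triple bond to N4. N4 has the formal plus charge and is joined to N1. N1 carries a hydrogen and the formal minus charge. The two ends of this chain are C3 and N1.

Now the other partner, `CCC[C:6]1=[CH:9]CCCC1`. It is a six-membered carbon ring with a three-carbon chain on it. The double bond in that ring joins C6, which carries the chain, to C9, which carries a hydrogen.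

Comparing the two sides of the arrow, two bonds form: C3-C9 and N1-C6. C9-C6 drops to a single bond, and C3-N4 goes from a triple bond in the drawing to a double bond. The product, `CCC[C@:6]12CCCC[C@H:9]1[CH:3]=[N:4][NH:1]2`, has a new five-membered ring fused to the old six-membered ring. C6 is bonded to three carbons and to N1 in the product, and no formal charges remain.

The drawing stops there, and the rest takes numbers. For what comes next, unless something else is named, an energy here is an electronic energy at B3LYP-D3(BJ)/def2-SVP in the gas phase and a barrier is counted from the complex of the two partners. By bond order is meant the Wiberg bond order in the IAO basis, by charge the IAO charge.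

Where does the transition state lie? 29% of the stretch of the path in which the bonds change lies before the transition state. Take the gaps C3-C9 and N1-C6: 29% into the stretch of the path in which the bonds change, the electronic energy at B3LYP-D3(BJ)/def2-SVP in the gas phase stands at 12.6 kcal/mol above the complex of the two partners; C3-C9 is 2.19 Å long (bond order 0.31), N1-C6 is 2.53 Å long (0.20).

How high is the barrier? The calculation comes to a barrier of 12.6 kcal/mol at B3LYP-D3(BJ)/def2-SVP in the gas phase, in electronic energy, above the complex of the two partners. Beside it stands a barrier of 15.2 kcal/mol at ωB97M-V/def2-TZVP//B3LYP-D3(BJ)/def2-SVP in the gas phase, in electronic energy, above the complex of the two partners.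

Is the transition state early or late? At the transition state the two forming bonds stand, on average, at 26% of their change in bond order; under 40% counts as early and over 60% as late, so it is early; the per cent of the stretch measures something else, the place on the way. Along the path the bonds change in one stage.

Keep an eye on C3 and N1, the two ends of the three-atom chain. How do C3-C9 and N1-C6 stand past the transition state? 76% into the stretch of the path in which the bonds change, the electronic energy at B3LYP-D3(BJ)/def2-SVP in the gas phase stands at 18.1 kcal/mol below the complex of the two partners; C3-C9 is 1.59 Å long (bond order 0.93), N1-C6 is 2.07 Å long (0.69).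

The path goes on beyond the point at 76% of that stretch: the energy there is still 36.4 kcal/mol above the minimum at the product end of the path. The step comes out with a reaction energy of -54.5 kcal/mol at B3LYP-D3(BJ)/def2-SVP in the gas phase, in electronic energy, between the minima at the two ends of the path.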